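Question: how far along its path does the saddle point of this step lie, and how does that position stand among steps of its kind?

The reaction as drawn is `O=[c:1]1[o:4][c:8](-c2ccc(C3OCCO3)o2)[n:9][s:5]1>>O=[C:1]=[O:4].c1cc([C:8]#[N+:9][S-:5])oc1C1OCCO1`. The reactant holds a five-membered ring that runs C1, O4, C8, N9, S5 and back to C1. C1 bears an exocyclic carbonyl oxygen and has O4 on one side and S5 on the other, so this ring carbon is bonded to three heteroatoms and to no other carbon. C8 stands between O4 and N9 and carries the one carbon substituent of the ring, a furan joined through the furan carbon next to the furan oxygen. The other carbon next to that oxygen bears a dioxolane ring, a saturated five-membered cyclic acetal whose acetal carbon holds one hydrogen and two oxygens. N9 and S5 carry no substituent: each is bonded only to its two ring neighbours. None of the five atoms of the ring bears a hydrogen.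

The step drawn here, read from left to right, is a loss of carbon dioxide from a 1,3,4-oxathiazol-2-one to a nitrile sulfide.

Two bonds of the ring break in this step: C8-O4 breaks and S5-C1 breaks. No new bond forms between atoms that were apart, and one molecule goes in while two come out. Cutting these two bonds divides the ring into two fragments. One fragment is C1 with its carbonyl oxygen and O4. In it C1-O4 rises to a double bond, so C1 ends with two double bonds to oxygen, and this fragment is the small product `O=C=O`. The other fragment is C8, N9 and S5, and it keeps the furan with its acetal. There C8-N9 gains bond order and is drawn as a triple bond in `[S-:5][N+:9]#[C:8]c1ccc(C2OCCO2)o1`. The nitrogen-sulfur bond stays in place, and S5 becomes a terminal atom bonded to nitrogen alone. The drawing gives N9 a formal positive charge and S5 a formal negative charge, so this product is neutral overall. The furan and the dioxolane ring are drawn unchanged on both sides of the arrow, and the furan stays on C8 throughout.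

Counted from the minimum at the reactant end of the path, the energies are electronic, at B3LYP-D3(BJ)/def2-SVP in the gas phase; how far a bond has come is measured by the share made of its change in Wiberg bond order from end to end of the path. 34.9 kcal/mol up to the saddle point, +7.5 kcal/mol from end to end of the path. The saddle point has C8-O4 at 2.03 Å (bond order 0.28) and S5-C1 at 2.22 Å (bond order 0.51). At the saddle point the two breaking bonds have come 62% of their way on the mean; its class, 144 steps computed alike, has a median of 62%, with eight of ten from 61% to 62%: this step lies at the upper edge of that span, within a point of its end. Of these steps the half with a reaction energy of +8.4 kcal/mol or under has its saddle points at a median of 62%, the other half at 62%: within a point of each other: in this class the two halves do not part; this step is of the less uphill half. Beside two other classes computed alike, from the most downhill on, each with its median reaction energy and the median of how far the bonds have come at its saddle points: a 1,3-dipolar cycloaddition of a nitrone to an alkyne, 228 steps: -43.2 kcal/mol, 31%; a ring closure of an alpha-diazoimine to a 1,2,3-triazole, 69 steps: -21.5 kcal/mol, 20%; this step's class, 144 steps: +8.4 kcal/mol, 62%. In 100 of every 100 steps of this step's class the bond that stands in C8-O4's place is further along at the saddle point than the one in S5-C1's, in 0 the other way round; in 0 the two are level or no call can be made; in this step C8-O4 is the further along. Within one point of the median of this step's class: there lie eight of ten or more of its steps, and so much a next step of the class has to allow for. On the same geometries the more reliable ωB97M-V/def2-TZVP gives this step a barrier of 43.1 kcal/mol and a reaction energy of +17.6 kcal/mol. At ωB97M-V/def2-TZVP the median reaction energy for this step's class would be about +17 kcal/mol in place of +8.4 kcal/mol.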